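`C[B:6](C)[O:1][CH:4]=[CH2:8].C[C@H](C(F)F)[CH:2]=[O:3]`

Six atoms make up the ring in which the bonds change: B6, O1, C4, C8, C2 and O3. They belong to two molecules on the left of the drawing and to one on the right: `C[B:6](C)[O:1][CH:4]=[CH2:8].C[C@H](C(F)F)[CH:2]=[O:3]>>C[C@H](C(F)F)[C@@H:2]([CH2:8][CH:4]=[O:1])[O:3][B:6](C)C`.

As drawn, from left to right, this step is an aldol addition of a boron enolate to an aldehyde over a ring of six in which boron passes from the enolate's oxygen to the aldehyde's.

What are the two molecules on the left? The enolate is `[CH2:8]=[CH:4][O:1][B:6](C)C`: its oxygen O1 joins boron B6 to a vinyl group, with C4 as the carbon on oxygen and C8 as the methylene end. B6 carries two methyl groups. The aldehyde is `C[C@@H]([CH:2]=[O:3])C(F)F`, with C2 and O3 as its carbonyl group. C2 is attached to a stereocentre that bears a methyl group and a difluoromethyl group.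

Which bonds are new on the product side, and which are gone? C8-C2 is a new bond, and B6-O3 is a new bond. O1-B6 is lost. C4-O1 rises to a double bond, while C8-C4 and O3-C2 each drop to a single bond.

What stands on the right? The product is one molecule, `C[B:6](C)[O:3][C@H:2]([CH2:8][CH:4]=[O:1])[C@H](C)C(F)F`, with an aldehyde group at C4 and a dimethylboryl group on O3. C2, a carbonyl carbon on the left, is a second stereocentre here, next to the one the aldehyde brought along.

In this class two molecules become one; a single level serves throughout, B3LYP-D3(BJ)/def2-SVP in the gas phase, for geometries and harmonic frequencies too; the two reaction energies told here are taken between the separate, relaxed molecules of the two sides, as the product side's energy less the reactant side's; ideal gases, 1 atm for each species, 298.15 K: so the free energies are defined; the entropy term is the step's change of entropy times minus the temperature, and entropy that is lost gives that term a plus sign.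

The correction of this step is +16.1 kcal/mol: its reaction energy is -29.3 kcal/mol in electronic energy and -13.2 kcal/mol in free energy.

Two molecules end as one, so free motion has turned into vibration: the entropy term alone comes to +13.3 kcal/mol; beside the entropy term stands +2.8 kcal/mol of zero-point energy and thermal enthalpy.

Across all classes, over 30,148 computed steps in which two molecules become one (none larger than 28 non-hydrogen atoms), the middle one of the corrections is +18.1 kcal/mol; four in five stay between +16.0 kcal/mol and +19.8 kcal/mol; without a class to go by, the rule by the count of molecules gives the estimate: the electronic reaction energy plus 18.1 kcal/mol, with a margin of 2.1 kcal/mol. That count is mostly of cycloadditions, though, and a whole class of any kind can lie outside its margin, often at about 15 kcal/mol.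

In this class by itself 70 steps are counted: a median correction of +16.3 kcal/mol, with four in five from +15.0 kcal/mol to +16.9 kcal/mol; the step told here stands inside that range.

For a further step of the class: add 16.3 kcal/mol to its electronic reaction energy to obtain the one in free energy; margin 1.3 kcal/mol (how far that range reaches from its median: at least four in five of the counted steps stay within that margin); it is the correction's spread that the margin measures: how accurate the reaction energy is at this level is another matter.

Here the rule by the count of molecules yields -11.2 kcal/mol and the calculation -13.2 kcal/mol: a gap of 2.0 kcal/mol, inside that rule's margin of 2.1 kcal/mol.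

The class's rule, worked likewise: -29.3 kcal/mol plus 16.3 kcal/mol gives -13.0 kcal/mol, and that lies 0.2 kcal/mol from the computed -13.2 kcal/mol, inside the class's margin of 1.3 kcal/mol; of the two the class's rule lands nearer.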